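How high is the barrier for `COC[C@H:8](C)[OH:5].FC[CH:3]=[O:6]>>COC[C:8](C)=[O:5].FC[CH2:3][OH:6]`, and how much does that number depend on the level of theory?

Start with the bonds. H8-C3 and H5-O6 form, while H8-C8 and O5-H5 break. Reading the drawing, H8 leaves C8 and lands on C3, and H5 leaves O5 and lands on O6. C8-O5 rises to a double bond, and C3-O6 drops to a single bond. The alcohol carbon C8, which carries a methyl group and a methoxymethyl group, ends up as a ketone carbon. The aldehyde carbon C3, which carries a fluoromethyl group, ends up bearing a hydroxyl group. Two molecules go in, two come out, and no third species is drawn. The step drawn here, read from left to right, is an uncatalysed transfer of two hydrogens from an alcohol to a carbonyl group.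

The saddle point of this step and the minima on both sides were optimised at B3LYP-D3(BJ)/def2-SVP, and each other level here is a single point on those same geometries. That leaves four questions for you to keep in mind. How high does the saddle point stand at the optimisation level? What do the other two levels give for those structures? What energy separates the two sides of the step? And by how much do the barriers differ from level to level?

Let me fix the convention now: what follows is electronic energy at B3LYP-D3(BJ)/def2-SVP in the gas phase, with each barrier counted from the separated molecules, wherever nothing else is named. For this saddle point, the calculation arrives at a barrier of 16.5 kcal/mol above the separated molecules, in electronic energy at B3LYP-D3(BJ)/def2-SVP in the gas phase. The next single point comes out as a barrier of 25.8 kcal/mol above the separated molecules, in electronic energy at M06-2X/6-311+G(d,p)//B3LYP-D3(BJ)/def2-SVP in the gas phase. The remaining single point comes out as a barrier of 27.1 kcal/mol above the separated molecules, in electronic energy at ωB97M-V/def2-TZVP//B3LYP-D3(BJ)/def2-SVP in the gas phase.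

Now the energy between the two sides. The optimisation level yields a -4.9 kcal/mol reaction energy between the separate, relaxed molecules of the two sides, in electronic energy at B3LYP-D3(BJ)/def2-SVP in the gas phase. The next single point returns a -5.0 kcal/mol reaction energy between the separate, relaxed molecules of the two sides, in electronic energy at M06-2X/6-311+G(d,p)//B3LYP-D3(BJ)/def2-SVP in the gas phase. The remaining single point returns a -4.8 kcal/mol reaction energy between the separate, relaxed molecules of the two sides, in electronic energy at ωB97M-V/def2-TZVP//B3LYP-D3(BJ)/def2-SVP in the gas phase.

Back to the barriers, taking the single points in the same order. How large is the gap for the next level? Set against B3LYP-D3(BJ)/def2-SVP, M06-2X/6-311+G(d,p)//B3LYP-D3(BJ)/def2-SVP raises the barrier, counted from the separated molecules, by 9.3 kcal/mol; both barriers are in electronic energy in the gas phase. And for the remaining level? Set against B3LYP-D3(BJ)/def2-SVP, ωB97M-V/def2-TZVP//B3LYP-D3(BJ)/def2-SVP raises the barrier, counted from the separated molecules, by 10.6 kcal/mol; both barriers are in electronic energy in the gas phase.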